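`O=C[C@@H:6]([O:3][CH:5]=[CH2:1])[CH:2]=[CH2:9]`

What has to happen to the bonds? One new bond, C1-C9, forms between the two terminal methylene carbons, and one bond, O3-C6, breaks. Around them the drawn structures reshuffle: C5-O3 rises to a double bond, C6-C2 rises to a double bond, C1-C5 drops to a single bond, and C2-C9 drops to a single bond. The starting molecule `O=C[C@@H:6]([O:3][CH:5]=[CH2:1])[CH:2]=[CH2:9]` carries a vinyl ether oxygen and a vinyl group on the same carbon, C6, which also bears a formyl group. The outcome is the dialdehyde `O=C/[CH:6]=[CH:2]\[CH2:9][CH2:1][CH:5]=[O:3]`.

What is known of the saddle point's shape? In the optimised structure the reacting atoms C1, C5, O3, C6, C2 and C9 form a ring of six atoms at the transition state, in a boat arrangement, with the formyl group on C6 s-cis to the forming C6-C2 double bond.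

Before any energy is quoted, a sceptic asks what the number refers to. Here the level is B3LYP-D3(BJ)/def2-SVP in the gas phase and the energies are given in electronic energy, unless something else is named; a barrier is counted from the reactant at its lowest located minimum. The saddle point and the minima on both sides were optimised there; each further level is a single point on those same geometries.

That leaves the open questions. How much does the height of this saddle point depend on the level named beside it? What does exchanging the basis set alone do, and what does a different functional with a different basis set do?

Take the change of basis set at the start: going from B3LYP-D3(BJ)/def2-SVP to B3LYP-D3(BJ)/6-31G(d)//B3LYP-D3(BJ)/def2-SVP, in electronic energy in the gas phase, lowers the barrier, counted from the reactant at its lowest located minimum, by 1.2 kcal/mol. Then the other functional: going from B3LYP-D3(BJ)/def2-SVP to ωB97X-D/def2-TZVP//B3LYP-D3(BJ)/def2-SVP, in electronic energy in the gas phase, raises the barrier, counted from the reactant at its lowest located minimum, by 8.4 kcal/mol.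

With the shifts in hand, what are the heights themselves? For this rearrangement, on the geometries optimised at B3LYP-D3(BJ)/def2-SVP, the saddle point's and those of the minima on both sides, the barrier in electronic energy above the reactant at its lowest located minimum in the gas phase comes to 26.2 kcal/mol at B3LYP-D3(BJ)/def2-SVP, 25.0 kcal/mol at B3LYP-D3(BJ)/6-31G(d) and 34.6 kcal/mol at ωB97X-D/def2-TZVP.

And what of the energy difference between the two sides, asked level by level in the same order? At the geometry's own level the computed result is a reaction energy of -24.6 kcal/mol in electronic energy between the separate, relaxed molecules of the two sides at B3LYP-D3(BJ)/def2-SVP in the gas phase. The single point with the other basis set yields a reaction energy of -25.2 kcal/mol in electronic energy between the separate, relaxed molecules of the two sides at B3LYP-D3(BJ)/6-31G(d)//B3LYP-D3(BJ)/def2-SVP in the gas phase. The remaining single point comes out as a reaction energy of -23.3 kcal/mol in electronic energy between the separate, relaxed molecules of the two sides at ωB97X-D/def2-TZVP//B3LYP-D3(BJ)/def2-SVP in the gas phase.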